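In `C[C@@H:9]1[C:5](=O)[CH:7]=[C:2]1c1ccccc1>>C/[CH:9]=[C:2](\c1ccccc1)[CH:7]=[C:5]=O` the one bond to break is C5-C9, and no new bond forms. As drawn, from left to right, this step is an electrocyclic ring opening of a cyclobutenone to a vinylketene. The reactant holds a four-membered ring that bears a methyl group and a phenyl group in addition to its carbonyl. With the ring open, C2-C9 rises to a double bond, C7-C2 drops to a single bond, and C5-C7 rises to a double bond. How high is the saddle point between these two structures? Which kind of energy stands behind the word barrier, and from which starting point is it counted?

What follows is electronic energy at ωB97M-V/def2-TZVP on geometries from B3LYP-D3(BJ)/def2-SVP in the gas phase wherever nothing else is named, with each barrier counted from the reactant at its lowest located minimum. On those terms the calculation arrives at a 28.0 kcal/mol barrier at ωB97M-V/def2-TZVP//B3LYP-D3(BJ)/def2-SVP in the gas phase, in electronic energy, above the reactant at its lowest located minimum.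

That figure is the start of a sequence through the kinds of energy. Next comes a 26.2 kcal/mol barrier at ωB97M-V/def2-TZVP//B3LYP-D3(BJ)/def2-SVP in the gas phase, in electronic energy with zero-point energy, above the reactant at its lowest located minimum. As a shift, going from electronic energy to electronic energy with zero-point energy at B3LYP-D3(BJ)/def2-SVP in the gas phase lowers the barrier, counted from the reactant at its lowest located minimum, by 1.8 kcal/mol. The enthalpy of activation is the enthalpy of the saddle point minus the enthalpy of the reactant, the heat taken up at constant pressure on the way to the transition state. For this ring opening the computed value is a 26.2 kcal/mol barrier at ωB97M-V/def2-TZVP//B3LYP-D3(BJ)/def2-SVP in the gas phase, in enthalpy, above the reactant at its lowest located minimum. Expressed as a shift, going from electronic energy to enthalpy at B3LYP-D3(BJ)/def2-SVP in the gas phase lowers the barrier, counted from the reactant at its lowest located minimum, by 1.8 kcal/mol.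

Free energy is the next kind, and in its harmonic form the calculation yields a 26.2 kcal/mol barrier at ωB97M-V/def2-TZVP//B3LYP-D3(BJ)/def2-SVP in the gas phase, in free energy (harmonic, 1 atm), above the reactant at its lowest located minimum. Seen as a shift, going from electronic energy to free energy (harmonic, 1 atm) at B3LYP-D3(BJ)/def2-SVP in the gas phase lowers the barrier, counted from the reactant at its lowest located minimum, by 1.8 kcal/mol. The treatment of low modes is the next thing to vary, and that treatment yields a 26.1 kcal/mol barrier at ωB97M-V/def2-TZVP//B3LYP-D3(BJ)/def2-SVP in the gas phase, in free energy (low modes after Grimme, 1 atm), above the reactant at its lowest located minimum. The standard state comes last. With the harmonic treatment, the other standard state brings a 26.2 kcal/mol barrier at ωB97M-V/def2-TZVP//B3LYP-D3(BJ)/def2-SVP in the gas phase, in free energy (harmonic, 1 M), above the reactant at its lowest located minimum. The low-mode treatment at that standard state brings a 26.1 kcal/mol barrier at ωB97M-V/def2-TZVP//B3LYP-D3(BJ)/def2-SVP in the gas phase, in free energy (low modes after Grimme, 1 M), above the reactant at its lowest located minimum.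

From where is each of these counted? Every barrier so far starts from the reactant at its lowest located minimum. The path has a starting point of its own as well, the minimum at its reactant end, and from there the calculation reports a 28.0 kcal/mol barrier at ωB97M-V/def2-TZVP//B3LYP-D3(BJ)/def2-SVP in the gas phase, in electronic energy, above the minimum at the reactant end of the path.

What remains is where the step leads, to the vinylketene `C/C=C(/C=C=O)c1ccccc1`. The step has a 2.6 kcal/mol reaction energy at B3LYP-D3(BJ)/def2-SVP in the gas phase, in electronic energy, between the minima at the two ends of the path. The step shows a 3.4 kcal/mol reaction energy at ωB97M-V/def2-TZVP//B3LYP-D3(BJ)/def2-SVP in the gas phase, in electronic energy, between the minima at the two ends of the path.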